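Trust nothing yet; read the drawing. We stand at the reactant end of the path, with every bond still as drawn: `C[C-:8](C)[N+:6]#[C:7]C1CC1.CN(C)[C:9]#[N:5]>>CN(C)[C:9]1=[N:5][C:8](C)(C)[N:6]=[C:7]1C1CC1`. As drawn, from left to right, this step is a 1,3-dipolar cycloaddition of a nitrile ylide to a cyano group.

The left-hand partner is `C[C-:8](C)[N+:6]#[C:7]C1CC1`. Its C8 bears two methyl groups and the formal negative charge. N6 bears the formal positive charge and is joined to C8 by a single bond and to C7 by a triple bond. C7 in turn carries a three-membered ring. The right-hand partner is `CN(C)[C:9]#[N:5]`. Its C9 carries a dimethylamino group and is joined to N5 by a triple bond. The right side of the arrow shows `CN(C)[C:9]1=[N:5][C:8](C)(C)[N:6]=[C:7]1C1CC1`. That product holds a five-membered ring. Two bonds form to close it: C7-C9 and C8-N5. C9-N5 and N6-C7 are each drawn triple on the left and double on the right. The drawing ends there: the heights, the places and the sequence all have to come from the calculation.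

For the heights, unless something else is named, an energy here is an electronic energy at B3LYP-D3(BJ)/def2-SVP in the gas phase and a barrier is counted from the complex of the two partners. For the bonds, the bond orders are of Wiberg's kind, in the IAO basis and the charges are IAO charges.

Take C7-C9 and C8-N5: what do they measure partway up the climb? At 25% of the stretch of the path in which the bonds change, the electronic energy at B3LYP-D3(BJ)/def2-SVP in the gas phase is 12.9 kcal/mol above the complex of the two partners, with C7-C9 at 2.39 Å (bond order 0.19), C8-N5 at 2.38 Å (0.13).

Where, then, does the transition state lie? The transition state lies at 35% of the stretch of the path in which the bonds change.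

And how high does it stand? The calculation gives a barrier of 13.7 kcal/mol above the complex of the two partners, in electronic energy at B3LYP-D3(BJ)/def2-SVP in the gas phase. Beside it stands a barrier of 12.9 kcal/mol above the complex of the two partners, in electronic energy at ωB97M-V/def2-TZVP//B3LYP-D3(BJ)/def2-SVP in the gas phase.

How far have the two forming bonds come at the transition state? At the transition state the two forming bonds stand, on average, at 25% of their change in bond order; under 40% counts as early and over 60% as late, so it is early; the per cent of the stretch measures something else, the place on the way.

Do C7-C9 and C8-N5 change together, or one after the other? Along the path C7-C9 and C8-N5 change together. The path runs in one stage.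

Test C7-C9 and C8-N5 once more: what do they measure at the last point worth checking? At 97% of the stretch of the path in which the bonds change, the electronic energy at B3LYP-D3(BJ)/def2-SVP in the gas phase is 34.5 kcal/mol below the complex of the two partners, with C7-C9 at 1.64 Å (bond order 0.91), C8-N5 at 1.53 Å (0.95).

The path goes on beyond the point at 97% of that stretch: the energy there is still 23.7 kcal/mol above the minimum at the product end of the path. The step comes out with a -58.2 kcal/mol reaction energy between the minima at the two ends of the path, in electronic energy at B3LYP-D3(BJ)/def2-SVP in the gas phase.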